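`CO[c:6]1[cH:7][cH:9]oc(=O)[cH:5]1.CO[C:4]#[C:8]C>>CO[C:6]1=[CH:7][C@@H:9]2OC(=O)[C@H:5]1[C:8](C)=[C:4]2OC`

`CO[c:6]1[cH:7][cH:9]oc(=O)[cH:5]1.CS[C:4]#[C:8]C>>CO[C:6]1=[CH:7][C@@H:9]2OC(=O)[C@H:5]1[C:8](C)=[C:4]2SC`

One class holds both reactions shown: taken from left to right as drawn, either one is a Diels-Alder reaction of a 2-pyrone with an alkyne.

One swap between the two: on C4 of the alkyne, the methoxy member carries a methoxy group and the methylthio member a methylthio group. Left-hand side, both members: two molecules. One is the pyrone, shared by both, with ring atoms C5, C6, C7 and C9 and its own methoxy group on C6, which is not the group that varies. The other is the alkyne, C4 triple-bonded to C8, with a methyl group on C8. Right-hand side, both members: one bicyclic molecule, a six-membered carbon ring bridged by the pyrone's ring oxygen and carbonyl carbon. New on the right: C5-C8 and C9-C4, two bonds that the left does not have. Neither member breaks a bond outright. C4-C8 stands as a double bond on the right, C6-C7 as a double bond too, and C5-C6 and C7-C9 as single bonds. The changed group sits directly on C4 on both sides: on the left on an alkyne carbon, on the right on a ring carbon of that C4-C8 double bond, which also carries the new C9-C4 bond.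

One definition serves both members: right-hand side less left-hand side, taken between the separate, relaxed molecules of the two sides; the same structures, those optimised at B3LYP-D3(BJ)/def2-SVP, are used at both levels; the reaction energies compared are electronic ones, for the gas phase; which member has the lower, that is the more negative, reaction energy is said only for differences above 1.0 kcal/mol.

Taken at B3LYP-D3(BJ)/def2-SVP, the reaction energy is -39.8 kcal/mol in the methoxy member's case and -35.1 kcal/mol in the methylthio member's, so that the methoxy member lies 4.7 kcal/mol lower.

The methoxy member's reaction energy at B3LYP-D3(BJ)/def2-TZVP amounts to -33.1 kcal/mol, the methylthio member's to -27.8 kcal/mol: a difference of 5.3 kcal/mol, and the methoxy member lies lower.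

The difference, the methylthio member's reaction energy less the methoxy member's, is itself a reaction energy: that of a formal exchange, the methylthio member's reaction run forwards and the methoxy member's run backwards.

As the level changes, the methoxy member's reaction energy shifts by +6.7 kcal/mol, the methylthio member's by +7.3 kcal/mol; the difference between the two changes by 0.6 kcal/mol, from +4.7 kcal/mol to +5.3 kcal/mol.

Within the class (533 counted pairs from 315 reactions), signs aside, the median is 7.0 kcal/mol for a reaction energy's shift and 0.5 kcal/mol for a difference's change, and 1.0 kcal/mol bounds the change in eight pairs out of ten; for the 414 pairs that can be ranked at B3LYP-D3(BJ)/def2-SVP, the ranking at B3LYP-D3(BJ)/def2-TZVP is the same in 377, reversed in none and too close to call in 37; this pair is part of that count.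

Given a further pair from this class, take the difference as it stands at B3LYP-D3(BJ)/def2-SVP and use that value at B3LYP-D3(BJ)/def2-TZVP: eight pairs out of ten stay within 1.0 kcal/mol; the ranking is kept in 377 of 414 ranked pairs; single reaction energies are shifted at least twice as much, 7.0 kcal/mol against 0.5 kcal/mol in the median; what is measured is the change of level, not the error of either level.

Carried over unchanged, this pair's difference would be off by 0.6 kcal/mol, within the 1.0 kcal/mol allowed; and the methoxy member keeps the lower reaction energy from B3LYP-D3(BJ)/def2-SVP to B3LYP-D3(BJ)/def2-TZVP.

How often such an estimate holds was counted on some computed cases of the class; for further cases it may hold less often.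

The reaction energies are better taken from ωB97M-V/def2-TZVP, which on the same geometries gives -42.6 kcal/mol for the methoxy member and -36.8 kcal/mol for the methylthio member.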